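`O=c1o[cH:8][cH:7][cH:2][c:6]1C(F)(F)F.c1ccc([C:3]#[CH:4])nc1>>O=C1O[C@H:8]2[CH:7]=[CH:2][C@:6]1(C(F)(F)F)[CH:4]=[C:3]2c1ccccn1`

`O=c1o[cH:8][cH:7][cH:2][c:6]1C(F)(F)F.[CH:4]#[CH:3]>>O=C1O[C@H:8]2[CH:7]=[CH:2][C@:6]1(C(F)(F)F)[CH:4]=[CH:3]2`

The two reactions shown share their class: either one, taken from left to right as drawn, is a Diels-Alder reaction of a 2-pyrone with an alkyne.

The 2-pyridyl member and the hydrogen member start from one and the same pyrone, `O=c1o[cH:8][cH:7][cH:2][c:6]1C(F)(F)F`, a six-membered ring of five carbons and one oxygen that carries a trifluoromethyl group. In this pyrone, C8 is the ring carbon bonded to the ring oxygen, and C6 is the ring carbon that bears the trifluoromethyl group and is bonded to the carbonyl carbon. The other left-hand partner is an alkyne: `c1ccc([C:3]#[CH:4])nc1` in the 2-pyridyl member, `[CH:4]#[CH:3]` in the hydrogen member. On the right-hand side of each reaction stands a single bridged bicyclic molecule, `O=C1O[C@H:8]2[CH:7]=[CH:2][C@:6]1(C(F)(F)F)[CH:4]=[C:3]2c1ccccn1` for the 2-pyridyl member and `O=C1O[C@H:8]2[CH:7]=[CH:2][C@:6]1(C(F)(F)F)[CH:4]=[CH:3]2` for the hydrogen member, with C8 and C6 as its bridgeheads. In both members the right-hand side has two bonds that the left-hand side lacks: C6-C4 and C8-C3. No pair of atoms loses its bond. The triple bond C4-C3 becomes a double bond, C7-C8 and C6-C2 each drop to a single bond, and C2-C7 rises to a double bond. The one group that is changed is the group on C3: a 2-pyridyl ring, joined through the carbon next to its nitrogen, in the 2-pyridyl member, and a hydrogen atom in the hydrogen member. It sits on C3 on both sides, directly on an atom whose bonds change: on the left-hand side C3 is an alkyne carbon, and on the right-hand side it is a double-bonded bridge carbon bonded to the bridgehead C8.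

What is compared throughout is the electronic reaction energy at B3LYP-D3(BJ)/def2-SVP; lower means more negative or less positive, and a lower member is named only where the two differ by more than 1.0 kcal/mol; structures are not part of the comparison: reactants and products are the gas-phase ones in both media; either member's reaction energy is a difference between the separate, relaxed molecules of the two sides: right-hand side less left-hand side.

The 2-pyridyl member's reaction energy in the gas phase amounts to -42.7 kcal/mol, the hydrogen member's to -38.8 kcal/mol: a difference of 3.9 kcal/mol, and the 2-pyridyl member lies lower.

In a conductor-like polarizable continuum model of acetonitrile the reaction energy of the 2-pyridyl member is -38.6 kcal/mol and that of the hydrogen member -35.8 kcal/mol: a difference of 2.8 kcal/mol, and the 2-pyridyl member lies lower.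

Run the hydrogen member's reaction forwards and the 2-pyridyl member's backwards, on paper: the energy of that exchange is the hydrogen member's reaction energy less the 2-pyridyl member's.

The 2-pyridyl member's reaction energy shifts by +4.1 kcal/mol between the gas phase and the conductor-like model of acetonitrile; the hydrogen member's shifts by +3.0 kcal/mol; the difference reads +3.9 kcal/mol in the gas phase and +2.8 kcal/mol in the conductor-like model of acetonitrile and so changes by 1.1 kcal/mol.

From 315 reactions of this class 533 pairs were formed and counted: the median sizes are 2.0 kcal/mol for the shift of a reaction energy and 0.5 kcal/mol for the change of a difference; in eight pairs out of ten the change stays at 0.9 kcal/mol or less; 414 pairs can be ranked in the gas phase, and in the conductor-like model of acetonitrile the ranking is unchanged in 383, reversed in none and lost, as too close, in 31; this pair is part of that count.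

For a pair of the class that was not counted, the difference in the conductor-like model of acetonitrile can be put equal to the one in the gas phase, a rule that is off by 0.9 kcal/mol or less eight times out of ten; the ranking is kept in 383 of 414 ranked pairs; the 0.5 kcal/mol of a difference compares with 2.0 kcal/mol for a reaction energy on its own: at least double; what is measured is the change of medium, not the error of the continuum model.

Held against that rule, this pair's difference changes by 1.1 kcal/mol, outside the rule's 0.9 kcal/mol; the ranking is the same both times: the 2-pyridyl member lies lower in the gas phase and in the conductor-like model of acetonitrile.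

How often such an estimate holds was counted on some computed cases of the class; for further cases it may hold less often.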